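Let us read this one straight off the drawing, with the labels in view: `c1cc(C[C:5](=[O:3])[CH2:4][SiH3:9])ccn1>>c1cc(C[C:5]([O:3][SiH3:9])=[CH2:4])ccn1`. What sits on the reacting atoms in the molecule on the left? Start with C4, a methylene carbon: it carries two hydrogens, the silyl group through Si9, and the carbonyl carbon C5. Si9 itself bears three hydrogens and has C4 as its remaining partner. C5 is the carbon of a ketone: O3 is doubly bonded to it, C4 stands on one side, and on the other side stands a second methylene group, unlabelled. What does that second methylene carry? A pyridine ring, a ring of six atoms with one nitrogen, joined through the ring carbon opposite that nitrogen. O3 carries nothing beyond C5.

As drawn, from left to right, this step is a 1,3-shift of a silyl group from carbon to oxygen.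

Now walk through the step with me, atom by atom. Which bond forms? Si9-O3 forms, and this is the new bond of the product. Which bond breaks? Si9-C4 breaks, and C4 keeps its two hydrogens, ending as a methylene end. What becomes of the other two bonds? C4-C5 rises to a double bond. C5-O3 drops to a single bond. You can check this on the right-hand structure: O3 now stands between C5 and Si9, and C5 carries O3, the doubly bonded C4 and the unlabelled methylene. C5 has the same three neighbours on both sides. One bond forms, one bond breaks, two change their order, and all four lie among the same four atoms: Si9, O3, C5 and C4. Notice what stays untouched: the pyridine ring and the methylene linking it to C5 appear unchanged on both sides, and Si9 keeps its three hydrogens. The product is the silyl ether of an enol, an isomer of the ketone on the left. How far have the bonds at silicon come at the saddle point, and where does that place this step among others of its class?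

At B3LYP-D3(BJ)/def2-SVP in the gas phase: electronic energies, counted from the minimum at the reactant end of the path; a bond's progress is the share made of its change in Wiberg bond order between the path's two ends. 33.2 kcal/mol is the barrier, -4.8 kcal/mol the reaction energy. The saddle point has Si9-O3 at 1.94 Å (bond order 0.44) and Si9-C4 at 2.25 Å (bond order 0.41). There the two forming and breaking bonds have come 54% of their way on the mean; in its class, 136 steps computed alike, the median is 54% and eight of ten lie between 52% and 55%: this step lies at that median. Of these steps the half with a reaction energy of -7.9 kcal/mol or under has its saddle points at a median of 53%, the other half at 54%: within a point of each other: in this class the two halves do not part; this step is of the less downhill half. Beside two other classes computed alike, from the most downhill on, each with its median reaction energy and the median of how far the bonds have come at its saddle points: a diimide reduction of an alkyne, 70 steps: -89.3 kcal/mol, 15%; a 1,3-dipolar cycloaddition of a diazo compound to an imine, 53 steps: -14.6 kcal/mol, 37%; this step's class, 136 steps: -7.9 kcal/mol, 54%. In this step's class the bonds have come within 2 points of the class's median in eight of ten or more of the steps: so much to allow for on a next step of the class.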